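`C/[CH:6]=[CH:8]/[CH2:5][CH2:9]/[CH:2]=[CH:3]/C1CC1`

The bond C6-C3 forms and the bond C5-C9 breaks. That is what it takes to turn `C/[CH:6]=[CH:8]/[CH2:5][CH2:9]/[CH:2]=[CH:3]/C1CC1` into `C[C@H:6]([CH:8]=[CH2:5])[C@@H:3](C1CC1)[CH:2]=[CH2:9]`. In the starting diene C5 and C9 are the two methylene carbons that join the two alkene units. C6 bears the methyl group, and C3 bears the cyclopropyl ring.

What becomes of the double bonds? C6-C8 drops to a single bond and C2-C3 drops to a single bond. C8-C5 rises to a double bond and C9-C2 rises to a double bond. The product therefore carries two vinyl groups on the adjacent carbons C6 and C3, and the cyclopropyl ring is left as it was drawn.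

What shape do the reacting atoms take at the saddle point? There they form a ring of six atoms, in a boat arrangement.

How is the energy counted? Throughout, the level is B3LYP-D3(BJ)/def2-SVP in the gas phase and the energies are given in electronic energy, unless something else is named; a barrier is counted from the reactant at its lowest located minimum. The saddle point and the minima on both sides were optimised there, and each further level is a single point on those geometries.

How does the barrier answer to a change of level? Start with the level that keeps the nearest name: set against B3LYP-D3(BJ)/def2-SVP, B3LYP/6-31G(d)//B3LYP-D3(BJ)/def2-SVP raises the barrier, counted from the reactant at its lowest located minimum, by 6.0 kcal/mol, both in electronic energy in the gas phase.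

What does the triple-zeta basis do? Here, set against B3LYP-D3(BJ)/def2-SVP, B3LYP-D3(BJ)/def2-TZVP//B3LYP-D3(BJ)/def2-SVP moves the barrier, counted from the reactant at its lowest located minimum, by 0.5 kcal/mol, which counts as about the same, both in electronic energy in the gas phase.

And the two remaining levels? For one of them, set against B3LYP-D3(BJ)/def2-SVP, M06-2X/def2-TZVP//B3LYP-D3(BJ)/def2-SVP raises the barrier, counted from the reactant at its lowest located minimum, by 5.6 kcal/mol, both in electronic energy in the gas phase. For the other, set against B3LYP-D3(BJ)/def2-SVP, ωB97X-D/6-311+G(d,p)//B3LYP-D3(BJ)/def2-SVP raises the barrier, counted from the reactant at its lowest located minimum, by 7.3 kcal/mol, both in electronic energy in the gas phase.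

How high, then, is the barrier in each case? In the same order of levels, on the geometries optimised at B3LYP-D3(BJ)/def2-SVP, the saddle point's and those of the minima on both sides, the barrier in electronic energy above the reactant at its lowest located minimum in the gas phase comes to 42.3 kcal/mol at B3LYP-D3(BJ)/def2-SVP, 48.3 kcal/mol at B3LYP/6-31G(d), 41.7 kcal/mol at B3LYP-D3(BJ)/def2-TZVP, 47.9 kcal/mol at M06-2X/def2-TZVP and 49.5 kcal/mol at ωB97X-D/6-311+G(d,p).

Where does the product lie against the reactant? The geometry's own level yields a 6.1 kcal/mol reaction energy in electronic energy between the separate, relaxed molecules of the two sides at B3LYP-D3(BJ)/def2-SVP in the gas phase. Next stands a 9.9 kcal/mol reaction energy in electronic energy between the separate, relaxed molecules of the two sides at B3LYP/6-31G(d)//B3LYP-D3(BJ)/def2-SVP in the gas phase. Then comes a 5.8 kcal/mol reaction energy in electronic energy between the separate, relaxed molecules of the two sides at B3LYP-D3(BJ)/def2-TZVP//B3LYP-D3(BJ)/def2-SVP in the gas phase. The fourth entry is a 4.8 kcal/mol reaction energy in electronic energy between the separate, relaxed molecules of the two sides at M06-2X/def2-TZVP//B3LYP-D3(BJ)/def2-SVP in the gas phase. The series closes with a 4.2 kcal/mol reaction energy in electronic energy between the separate, relaxed molecules of the two sides at ωB97X-D/6-311+G(d,p)//B3LYP-D3(BJ)/def2-SVP in the gas phase.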